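Student: How does this four-membered ring come apart, and where on the path does the hardest part lie?

Tutor: Let us start with what the drawing itself shows, and take it slowly. The reaction as drawn is `CC(=O)c1ccc([C@H:6]2[CH2:2][CH:5]=[N:3]2)cc1>>CC(=O)c1ccc(/[CH:6]=[N:3]/[CH:5]=[CH2:2])cc1`. The ring on the left has four atoms: C6, C2, C5 and N3. C6 carries one hydrogen and a benzene ring, and that benzene ring has an acetyl group at the position opposite C6. Next to C6 in the ring stand C2, a methylene group, and N3, the ring nitrogen. C5 carries one hydrogen, sits between C2 and N3, and has the double bond to N3. On the right there is an open chain: the benzene ring sits on C6, C6 is joined to N3, N3 to C5, and C5 to C2, which is now a methylene end. The acetyl group and the benzene ring appear unchanged on both sides.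

Now compare the two sides bond by bond. C2-C6 breaks. C2-C5 rises to a double bond. N3-C6 rises to a double bond. C5-N3 drops to a single bond. As drawn, from left to right, this step is a four-electron ring opening of a 1-azetine.

Two conventions hold for everything that comes next. The level is B3LYP-D3(BJ)/def2-SVP in the gas phase and the energies are given in electronic energy, unless something else is named; a barrier is counted from the minimum at the reactant end of the path. The bond orders are of Wiberg's kind, in the IAO basis and the charges are IAO charges.

The bond to watch is C2-C6, and in the calculation at 2% of the stretch of the path in which the bonds change the electronic energy at B3LYP-D3(BJ)/def2-SVP in the gas phase is 9.8 kcal/mol above the minimum at the reactant end of the path, with C2-C6 at 1.74 Å (bond order 0.91).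

Where does the transition state lie? The transition state comes at 41% of the stretch of the path in which the bonds change. Judged by how far the bond changes have come, the transition state is central.

At what point does the change in C2-C6 reach its midpoint? C2-C6 reaches half of its change at 44% of the stretch of the path in which the bonds change.

How high is the barrier to breaking C2-C6? The path crosses a barrier in electronic energy above the minimum at the reactant end of the path at B3LYP-D3(BJ)/def2-SVP in the gas phase that comes to 26.2 kcal/mol. Beside it stands a barrier in electronic energy above the minimum at the reactant end of the path at ωB97M-V/def2-TZVP//B3LYP-D3(BJ)/def2-SVP in the gas phase that comes to 30.3 kcal/mol.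

Does the change in C2-C6, C2-C5, N3-C6 and C5-N3 run in one stage or in several? The path runs in one stage.

Again C2-C6 is the bond to read, and at 95% of the stretch of the path in which the bonds change the electronic energy at B3LYP-D3(BJ)/def2-SVP in the gas phase is 5.6 kcal/mol above the minimum at the reactant end of the path, with C2-C6 at 2.51 Å (bond order 0.12). The point at 95% of that stretch is not the path's end: its energy stands 18.5 kcal/mol above the minimum at the product end of the path. For the whole step, the calculation finds a reaction energy in electronic energy between the minima at the two ends of the path at B3LYP-D3(BJ)/def2-SVP in the gas phase that comes to -12.9 kcal/mol.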